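What does "the barrier" of this step mean, and how high is it?

Let us begin with the drawing: `COC[C:1]1([C:7](C)=O)[CH:9]=[CH:5][CH:6]=[CH:3]1>>COC[C:1]1=[CH:3][CH:6]=[CH:5][C@@H:9]1[C:7](C)=O`. Ring carbon C1 carries two groups, a methoxymethyl group and an acetyl group whose carbonyl carbon is C7. Its ring neighbours are C9 and C3, each with one hydrogen, and the ring has five atoms.

The step drawn here, read from left to right, is a [1,5]-sigmatropic shift of an acyl group around a cyclopentadiene ring.

Reading the two sides, C7-C9 forms and C7-C1 breaks. C1-C3 rises to a double bond, and C5-C6 rises to a double bond. C9-C5 drops to a single bond, and C6-C3 drops to a single bond. C9 ends up with the acetyl group and a hydrogen, and C1 keeps the methoxymethyl group.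

Now consider what a forecaster made of these structures. The forecaster reasoned that an acyl group should migrate well. Its carbonyl carbon was thought to be electrophilic. The forecaster argued that its low-lying carbonyl orbital would interact with the developing diene orbital in a bridged transition state. That contact should lower the barrier compared with the migration of a simple alkyl group. The barrier was thought to lie below what simple carbon shifts demand and above a hydrogen shift in the same ring.

For the reaction energy, the forecaster pictured relief at the quaternary carbon C1. Moving the methoxymethyl group onto a ring double bond should give a more substituted diene and a slight stabilisation. The forecaster concluded that the product would be modestly more stable.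

Now we need to fix what is being counted. The setting, unless another is named: electronic energy, ωB97M-V/def2-TZVP//B3LYP-D3(BJ)/def2-SVP, the gas phase, with a barrier measured from the reactant at its lowest located minimum.

The calculation arrives at a 22.5 kcal/mol barrier at ωB97M-V/def2-TZVP//B3LYP-D3(BJ)/def2-SVP in the gas phase, in electronic energy, above the reactant at its lowest located minimum. The blind forecast of 26.0 kcal/mol for the barrier in electronic energy above the reactant at its lowest located minimum at ωB97M-V/def2-TZVP//B3LYP-D3(BJ)/def2-SVP in the gas phase was 3.5 kcal/mol too high.

Next, keep the same geometries and change the level: the barrier in electronic energy above the reactant at its lowest located minimum in the gas phase, always with the saddle point and the minima on both sides as optimised at B3LYP-D3(BJ)/def2-SVP, comes to 19.6 kcal/mol at B3LYP-D3(BJ)/def2-SVP, 19.6 kcal/mol at M06-2X/6-31G(d), 18.3 kcal/mol at PBE0-D3(BJ)/def2-TZVP, 21.3 kcal/mol at ωB97X-D/def2-SVP and 22.5 kcal/mol at ωB97M-V/def2-TZVP.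

Each of three levels can also be set against the level of the geometry itself. To begin, in electronic energy in the gas phase, the change from B3LYP-D3(BJ)/def2-SVP to M06-2X/6-31G(d)//B3LYP-D3(BJ)/def2-SVP moves the barrier, counted from the reactant at its lowest located minimum, by 0.0 kcal/mol: the two values count as about the same. Next, in electronic energy in the gas phase, the change from B3LYP-D3(BJ)/def2-SVP to PBE0-D3(BJ)/def2-TZVP//B3LYP-D3(BJ)/def2-SVP lowers the barrier, counted from the reactant at its lowest located minimum, by 1.3 kcal/mol. Finally, in electronic energy in the gas phase, the change from B3LYP-D3(BJ)/def2-SVP to ωB97X-D/def2-SVP//B3LYP-D3(BJ)/def2-SVP raises the barrier, counted from the reactant at its lowest located minimum, by 1.7 kcal/mol.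

Where does the step lead? The calculation gives a -0.1 kcal/mol reaction energy at ωB97M-V/def2-TZVP//B3LYP-D3(BJ)/def2-SVP in the gas phase, in electronic energy, between the reactant and the product, each at its lowest located minimum. The blind forecast of -4.0 kcal/mol for the reaction energy in electronic energy between the reactant and the product, each at its lowest located minimum at ωB97M-V/def2-TZVP//B3LYP-D3(BJ)/def2-SVP in the gas phase was 3.9 kcal/mol too low.

The path has a -1.7 kcal/mol reaction energy at ωB97M-V/def2-TZVP//B3LYP-D3(BJ)/def2-SVP in the gas phase, in electronic energy, between the minima at the two ends of the path. The geometry's own level yields a -1.9 kcal/mol reaction energy at B3LYP-D3(BJ)/def2-SVP in the gas phase, in electronic energy, between the minima at the two ends of the path.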